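`[N-:9]=[N+:2]=[O:8].CC(C)(C)[CH:4]=[CH2:5]`

Trust the drawing first, and only the drawing. In the alkene, C4 and C5 are joined by the double bond. C4 carries a tert-butyl group and one hydrogen; C5 is a methylene end with two hydrogens and no other group. In the second molecule three atoms stand in a row: N9 at one end with a formal negative charge, N2 in the middle with a formal positive charge, O8 at the other end with no formal charge. Both end atoms of that row are bare of substituents. The step as drawn is `[N-:9]=[N+:2]=[O:8].CC(C)(C)[CH:4]=[CH2:5]>>CC(C)(C)[C@H:4]1[O:8][N:2]=[N:9][CH2:5]1`. As drawn, from left to right, this step is a 1,3-dipolar cycloaddition of nitrous oxide to an alkene. Two bonds form, O8-C4 and N9-C5. O8 goes to the carbon with the tert-butyl group, and N9 goes to the methylene carbon. C4-C5 drops to a single bond, and O8-N2 drops to a single bond. N2 stays between O8 and N9. The drawn product holds a ring of five atoms. In that ring C4 keeps its tert-butyl group and C5 remains a methylene.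

Distances and heights lie outside a drawing and need a calculation. From here on, energies are given in electronic energy at B3LYP-D3(BJ)/def2-SVP in the gas phase and a barrier is counted from the complex of the two partners, unless something else is named. Likewise, bond orders are Wiberg bond orders in the IAO basis and charges are IAO charges. How far is O8 from C4, and N9 from C5, near the start of the stretch in which the bonds change? 4% of the way along the stretch of the path in which the bonds change, the electronic energy at B3LYP-D3(BJ)/def2-SVP in the gas phase lies 14.2 kcal/mol above the complex of the two partners; O8-C4 measures 2.48 Å (bond order 0.05), N9-C5 measures 2.44 Å (0.07).

O8, N2, N9, C5 and C4 remain the atoms to watch. Where, then, does the transition state lie? The transition state lies at 44% of the stretch of the path in which the bonds change. By which measure is it to be called early or late? Early or late is judged here by the bond orders: on average the two forming bonds have come 39% of their way at the transition state (early under 40%, late over 60%), which makes it early; the place on the way, in per cent of the stretch, is a second measure. How high is that transition state? The calculation gives a 25.4 kcal/mol barrier in electronic energy above the complex of the two partners at B3LYP-D3(BJ)/def2-SVP in the gas phase. A sceptic asks for a second opinion, and it comes as a 29.7 kcal/mol barrier in electronic energy above the complex of the two partners at ωB97M-V/def2-TZVP//B3LYP-D3(BJ)/def2-SVP in the gas phase. Along the path the bonds change in one stage.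

Past the transition state, how long are O8-C4 and N9-C5, and what bond orders do they carry? 75% of the way along the stretch of the path in which the bonds change, the electronic energy at B3LYP-D3(BJ)/def2-SVP in the gas phase lies 14.2 kcal/mol above the complex of the two partners; O8-C4 measures 1.87 Å (bond order 0.62), N9-C5 measures 1.67 Å (0.83). From the point at 75% of that stretch the energy has 21.1 kcal/mol yet to fall to the minimum at the product end of the path. The step carries a reaction energy of -6.9 kcal/mol in electronic energy between the minima at the two ends of the path at B3LYP-D3(BJ)/def2-SVP in the gas phase.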